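`CS[C:3](=[S:1])[O:4][C@H:8](C=O)[CH2:2]c1ccco1>>CS[C:3]([SH:1])=[O:4].O=C/[CH:8]=[CH:2]\c1ccco1`

`CO[CH2:2][C@@H:8](C=O)[O:4][C:3](SC)=[S:1]>>CO/[CH:2]=[CH:8]\C=O.CS[C:3](=[O:4])[SH:1]`

The two reactions shown share their class: either one, taken from left to right as drawn, is a Chugaev elimination.

The 2-furyl member and the methoxy member each have one molecule on the left-hand side and two on the right-hand side. On the left-hand side, C3 carries a methylthio group, a double bond to S1 and a single bond to O4, and O4 links C3 to C8. C8 also bears a formyl group and is bonded to C2, which carries H2. On the right-hand side, one molecule has C3 with a double bond to O4 and a single bond to S1, and S1 carries the former H2. The other molecule is an aldehyde in which C2 and C8 are joined by a double bond. The H2-S1 bond is new on the right-hand side; the C2-H2 and C8-O4 bonds are gone. O4-C3 rises to a double bond, C3-S1 drops to a single bond, and C2-C8 rises to a double bond. The one changed group stands on C2: a 2-furyl group, bonded through a ring carbon, in the 2-furyl member, and a methoxy group, bonded through its oxygen, in the methoxy member. On the left-hand side, this group sits on the carbon whose bond to H2 breaks and next to C8. On the right-hand side, it sits on C2 of the new double bond, in the molecule that holds the formyl group.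

For both members the reaction energy is taken between the separate, relaxed molecules of the two sides, right-hand side less left-hand side; a difference of 1.0 kcal/mol or less is too close to call; above that, the lower reaction energy is the more negative or less positive one; the four reaction energies are electronic energies, computed for the gas phase; the same structures, those optimised at B3LYP-D3(BJ)/def2-SVP, are used at both levels.

The reaction energies at M06-2X/def2-TZVP are 8.9 kcal/mol (the 2-furyl member) and 4.0 kcal/mol (the methoxy member): the methoxy member is lower in reaction energy by 4.9 kcal/mol.

At ωB97M-V/def2-TZVP, 9.0 kcal/mol is computed as the reaction energy of the 2-furyl member, 3.4 kcal/mol as that of the methoxy member; the methoxy member's reaction energy is the lower of the two, by 5.6 kcal/mol.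

The methoxy member's reaction energy less the 2-furyl member's equals the energy of an exchange on paper, in which the methoxy member's reaction runs forwards and the 2-furyl member's backwards.

The step from M06-2X/def2-TZVP to ωB97M-V/def2-TZVP changes the reaction energy of the 2-furyl member by +0.1 kcal/mol and that of the methoxy member by -0.6 kcal/mol; the difference reads -4.9 kcal/mol at M06-2X/def2-TZVP and -5.6 kcal/mol at ωB97M-V/def2-TZVP and so changes by 0.7 kcal/mol.

The count for this class covers 123 pairs built from 139 reactions: the median sizes are 0.8 kcal/mol for the shift of a reaction energy and 0.2 kcal/mol for the change of a difference; in eight pairs out of ten the change stays at 0.5 kcal/mol or less; of 95 pairs with a lower member at M06-2X/def2-TZVP, that member is still the lower at ωB97M-V/def2-TZVP in 88, the other one in none, and the call is too close in 7; this pair is one of the pairs counted for the class.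

For one more pair from the class, take the difference as it stands at M06-2X/def2-TZVP and use that value at ωB97M-V/def2-TZVP: eight pairs out of ten stay within 0.5 kcal/mol; of the 95 ranked pairs the ranking survives in 88; for a single reaction energy the median shift is 0.8 kcal/mol: at least twice a difference's 0.2 kcal/mol; the counts compare one setting with the other and give no verdict on either level.

Carried over unchanged, this pair's difference would be off by 0.7 kcal/mol, outside the 0.5 kcal/mol allowed; the ranking is the same both times: the methoxy member lies lower at M06-2X/def2-TZVP and at ωB97M-V/def2-TZVP.

How often such an estimate holds was counted on some computed cases of the class; for further cases it may hold less often.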